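`CS[C:5]1=[CH:3][C@H:4]2[C:10](C(F)(F)F)=[CH:9][C@@H:7]1[C:2](=O)[O:6]2`

Study notes, for later me. Start from the drawing. C4 carries the ring oxygen O6, and its neighbour C10 bears the trifluoromethyl group. C7 carries the carbonyl carbon C2, and its neighbour C5 bears the methylthio group. C3 links C5 to C4, and C9 links C10 to C7. C2 and O6 form the bridge between C7 and C4.

As drawn, the step is `CS[C:5]1=[CH:3][C@H:4]2[C:10](C(F)(F)F)=[CH:9][C@@H:7]1[C:2](=O)[O:6]2>>O=[C:2]=[O:6].CS[c:5]1[cH:7][cH:9][c:10](C(F)(F)F)[cH:4][cH:3]1`. The step drawn here, read from left to right, is a retro-Diels-Alder loss of carbon dioxide from the bicyclic adduct of a 2-pyrone and an alkyne.

Two bonds break: C7-C2 and C4-O6. The carbon ring of the reactant is six-membered and has two drawn double bonds. On the right of the arrow that ring is a benzene ring with both groups still on it, and C2 leaves with O6 as carbon dioxide.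

The forecaster reasoned that C4-O6 should stretch first because a carbon-oxygen bond to the lactone oxygen would be weaker than the carbon-carbon bond C7-C2. It thought that positive charge at C4 would pass through C3 to C5 and would be eased by the lone pairs on sulfur. The forecaster expected C7-C2 to lag behind. It reasoned that the path would stay in one stage because the gain of the benzene ring should pull the second bond apart once the first was well extended. The forecaster judged that the transition state would be central. It argued that the new ring and the sulfur should ease the loss of carbon dioxide from the bridge.

Now along the path. Barriers are counted from the minimum at the reactant end of the path; unless something else is named they are given in electronic energy, in the gas phase, at B3LYP-D3(BJ)/def2-SVP. The bond orders are of Wiberg's kind, in the IAO basis. The pair to watch is C7-C2 and C4-O6. At 1% of the stretch of the path in which the bonds change the electronic energy at B3LYP-D3(BJ)/def2-SVP in the gas phase is 3.8 kcal/mol above the minimum at the reactant end of the path, with C7-C2 at 1.56 Å (bond order 0.88), C4-O6 at 1.56 Å (0.82).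

Where does the transition state lie? The transition state comes at 33% of the stretch of the path in which the bonds change. The blind forecast that the transition state would be central does not hold: the two breaking bonds have made 36% of their change in bond order at the transition state, on average: by that measure (under 40% early, over 60% late) it is early; where it lies on the way, in per cent of the stretch, is another measure.

Do C7-C2 and C4-O6 change together or one after the other? The blind forecast that C4-O6 would change before C7-C2 along the path holds: along the path C4-O6 changes before C7-C2. C4-O6 is half changed at 34% of the stretch of the path in which the bonds change, and C7-C2 is half changed at 54% of that stretch.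

How high is the climb to the transition state? It comes out as a barrier of 17.6 kcal/mol in electronic energy above the minimum at the reactant end of the path at ωB97M-V/def2-TZVP//B3LYP-D3(BJ)/def2-SVP in the gas phase. Beside it stands a barrier of 12.4 kcal/mol in electronic energy above the minimum at the reactant end of the path at B3LYP-D3(BJ)/def2-SVP in the gas phase. The blind forecast of 27.0 kcal/mol for the barrier in electronic energy above the minimum at the reactant end of the path at B3LYP-D3(BJ)/def2-SVP in the gas phase lies 14.6 kcal/mol over the calculated value.

Does the path have one stage or several? The blind forecast that the path would run in one stage holds: along the path the bonds change in one stage.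

Back to the same pair, C7-C2 and C4-O6, with the atoms of the bridge in view. At 98% of the stretch of the path in which the bonds change the electronic energy at B3LYP-D3(BJ)/def2-SVP in the gas phase is 26.4 kcal/mol below the minimum at the reactant end of the path, with C7-C2 at 2.35 Å (bond order 0.09), C4-O6 at 2.41 Å (0.02). The point at 98% of that stretch is not the path's end: its energy stands 27.2 kcal/mol above the minimum at the product end of the path. The calculation gives a reaction energy in electronic energy between the minima at the two ends of the path at B3LYP-D3(BJ)/def2-SVP in the gas phase that comes to -53.6 kcal/mol.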